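In `[CH:8]#[N+:3][NH-:6].c1ccc([C:1]#[CH:2])nc1>>c1ccc(-[c:1]2[nH:6][n:3][cH:8][cH:2]2)nc1`, the bonds to be made are C8-C2 and N6-C1. As drawn, from left to right, this step is a 1,3-dipolar cycloaddition of a nitrile imine to an alkyne. The drawn structures show no bond that breaks. The nitrile imine `[CH:8]#[N+:3][NH-:6]` is a chain of three heavy atoms: C8, N3 and N6. C8 is its carbon end; it bears one hydrogen and is joined to N3 by a triple bond. N3 stands between the two ends, bears no hydrogen and carries the formal positive charge. N6 is the nitrogen end; it bears one hydrogen, carries the formal negative charge and is joined to N3 by a single bond. These two hydrogens are the only substituents of the molecule, and its formal charges cancel. The alkyne `c1ccc([C:1]#[CH:2])nc1` has its triple bond between C1 and C2. C2 is the terminal carbon and bears one hydrogen. C1 bears a pyridine ring, a six-membered ring with one nitrogen, and is attached to the ring carbon next to that nitrogen. The new bonds join the carbon end of the nitrile imine to the terminal carbon of the alkyne, C8 to C2, and its nitrogen end to the carbon that bears the pyridine ring, N6 to C1. At the saddle point the reacting atoms C1, C2, C8, N3 and N6 form a ring of five atoms. With the product written in alternating single and double bonds, the triple bonds C8-N3 and C2-C1 each drop to a double bond. The product `c1ccc(-[c:1]2[cH:2][cH:8][n:3][nH:6]2)nc1` has a new five-membered ring of three carbons and two adjacent nitrogens, and it has no formal charges. In it N3 bears no hydrogen; N6, C2 and C8 bear one hydrogen each, and C1 bears the pyridine ring. In this class two molecules meet at the saddle point; level, geometries and harmonic frequencies: B3LYP-D3(BJ)/def2-SVP, gas phase; both barriers count from the separated molecules. Zero-point energy is what a molecule's vibrations keep at absolute zero; a barrier takes in its change from starting point to saddle point. The barrier goes from 3.4 kcal/mol in electronic energy to 4.5 kcal/mol with zero-point energy: by +1.1 kcal/mol. 108 reactions of the class are counted: their median correction is +0.8 kcal/mol, and four of five run from +0.5 kcal/mol to +1.1 kcal/mol. Among these reactions a correction of +0.8 kcal/mol brought the electronic barrier to the one with zero-point energy, within a margin of 0.3 kcal/mol, in at least four cases in five. For this reaction the sum is 4.2 kcal/mol, the computed barrier 4.5 kcal/mol: a gap of 0.3 kcal/mol, inside the margin.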